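In the reaction `[c:5]1([n:7][n:9][c:3]([n:1][n:2]1)C)-c1ccc(cc1)C(=O)Nc1nnc(Sc2ccc([N+]([O-])=O)cc2)s1.[CH:6](OC)=[CH2:4]>>c1cc(C(Nc2sc(Sc3ccc(cc3)[N+](=O)[O-])nn2)=O)ccc1[C@:5]12[N:2]=[N:1][C@@:3]([N:9]=[N:7]1)(C)[C@H:6](OC)[CH2:4]2`, which new carbon-carbon bond, C5-C4 or C3-C6, is shorter at the transition state?

Read left to right, the step is a cycloaddition of an alkene to a tetrazine, as far as the bicycle that still holds nitrogen.

The ring of the substrate runs C3, N1, N2, C5, N7, N9, and C3 and C5 stand opposite each other in it. C3 carries a methyl group. C5 carries a benzene ring, whose amide group links it to the rest of the molecule. In the methyl vinyl ether, C6 carries the methoxy group and C4 is the methylene end. The drawn product pairs C5 with C4 and C3 with C6: C5-C4 forms, and C3-C6 forms. C4-C6 turns into a single bond, while N1-N2 and N7-N9 each rise to a double bond. The two ring carbons bear different groups, and the two alkene carbons do too, which puts the opening question to the calculation. The origin of both geometries and energies is a neural network potential, OrbMol v2. The potential was fitted to ωB97M-V with def2-TZVPD. A small network taught on related steps at the potential's target DFT level corrected geometries and energies alike.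

In the optimised structure, C5-C4 in the transition state, 2.00 Å, is shorter than C3-C6, 2.19 Å. The bicycle has C5-C4 measuring 1.55 Å at the product end of the path and C3-C6 at 1.56 Å at the path's product end.

GFN2-xTB supplied the Wiberg bond orders and the charges. What do they say of the same pairs of atoms? The computed structure has a C5-C4 bond order of 0.42 at the saddle and a C3-C6 bond order of 0.26. And between the alkene carbons? There the computation finds a C4-C6 bond order of 1.42. What of the ring? Between its nitrogens stand an N1-N2 bond order of 1.56 and an N7-N9 bond order of 1.54. At C3 the ring has a C3-N1 bond order of 1.24 and a C3-N9 bond order of 1.24. At C5 it has an N2-C5 bond order of 1.17 and a C5-N7 bond order of 1.19.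

Which partner gives up charge? The methyl vinyl ether has given up electron density at the transition state, and the substrate has taken up electron density at the transition state.

What is the barrier, and where does the step come to rest in energy? Gas-phase electronic energy is meant, counted from the partners' complex. The step carries a 21.9 kcal/mol barrier. For the bicycle, the computation gives an energy change of -10.4 kcal/mol, between the path's two minima. The barrier is counted from one arrangement and conformer of the partners, and a lower one is not ruled out.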